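`CC1=N[CH2:11][CH2:7][O:1]1>>C/C(=N/[CH3:11])[O+:1]=[CH-:7]` is the first reaction of the case discussed here, and `O=CC1C[O:9][CH2:8]1>>[H][H].O=C[C@H]1C[O+:9]=[C-:8]1` is the second. The two share no molecule. Each starts from one molecule whose ring contains oxygen.

The first reaction starts from `CC1=N[CH2:11][CH2:7][O:1]1`. This is a five-membered ring made of one oxygen, one nitrogen and three carbons. One ring carbon stands between the oxygen and the nitrogen, bears a methyl group and is joined to the nitrogen by a double bond. The remaining two ring carbons are methylene groups: C11 is attached to the nitrogen, C7 to O1, and the two are bonded to each other. H7 is one of the two hydrogens on C7. Four changes can be read off the drawing. C11-C7 breaks, and the ring opens. C7-H7 breaks and C11-H7 forms, which carries H7 from one carbon of the severed bond to the other. C7-O1 rises to a double bond. The product, `C/C(=N/[CH3:11])[O+:1]=[CH-:7]`, is an open chain. C11 has become a methyl group on the nitrogen, the carbon-nitrogen double bond and the original methyl group are still in place, and the chain ends in O1 and C7. O1 is drawn with a positive formal charge, C7 with a negative one and with a single remaining hydrogen. Nothing leaves: every atom of the ring is found again in the chain. At the transition state three of the four named atoms form a ring, and a bond that changes lies outside it. How high does this saddle point stand? All barriers here stand at ωB97M-V/def2-TZVP on geometries from B3LYP-D3(BJ)/def2-SVP in the gas phase; each barrier is counted from the minimum at the reactant end of the path. Zero-point and thermal terms come from the frequencies at B3LYP-D3(BJ)/def2-SVP, at 298.15 K. The first reaction's barrier in kcal/mol: electronic energy 89.0; with zero-point energy 84.2; enthalpy 84.2; free energy (harmonic, 1 atm) 84.5; free energy (low modes after Grimme, 1 M) 84.3.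

The second reaction starts from `O=CC1C[O:9][CH2:8]1`. The molecule is a four-membered ring of one oxygen and three carbons, and it bears an aldehyde group. The aldehyde stands on the ring carbon that has no bond to the oxygen. The other two ring carbons are methylene groups, each bonded to the ring oxygen, O9. C8 is one of them, and H8a and H8b are its two hydrogens. C8-H8a breaks, C8-H8b breaks, and H8a-H8b forms. O9-C8 rises to a double bond. Two products result: dihydrogen, `[H][H]`, and the ring `O=C[C@H]1C[O+:9]=[C-:8]1`. All the ring bonds of the starting molecule remain, and the aldehyde group is untouched. C8 is left with no hydrogen and is drawn with a negative formal charge, O9 with a positive one. Here too three of the four named atoms form a ring at the transition state, and a bond that changes lies outside it. For the second reaction, in kcal/mol: 90.1 in electronic energy, 83.5 with zero-point energy, 83.5 as an enthalpy, 84.0 as a free energy (harmonic, 1 atm), 83.6 as a free energy (low modes after Grimme, 1 M).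

The second reaction's one reactant molecule ends as two molecules, the first reaction's stays one; in both a hydrogen is among the atoms whose bonds form or break. The drawings show other points of likeness. In each, a methylene carbon next to a ring oxygen gives up hydrogen, the bond from that carbon to the oxygen is drawn double at the end, and the product carries a positive formal charge on the oxygen and a negative one on the carbon. The drawings also show differences beyond the count of molecules. The carbon of the first reaction gives up one hydrogen and keeps one, and the hydrogen stays in the molecule on the neighbouring carbon; that of the second gives up both, and they leave bonded to each other. The first reaction breaks a carbon-carbon bond and opens its ring; the second leaves its ring closed. The ring sizes differ, nitrogen is present in the first alone, and an aldehyde group in the second alone.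

What does zero-point energy do to each barrier? In the calculation, zero-point energy shifts the second reaction's barrier by -6.6 kcal/mol and the first reaction's by -4.8 kcal/mol; 1.8 kcal/mol lies between the two steps, and the lower one is the second reaction's. The step from enthalpy to free energy comes next: going from enthalpy to free energy (harmonic, 1 atm) moves the first reaction's barrier by +0.3 kcal/mol and the second's by +0.5 kcal/mol: about the same step in both. How do the two zero-point steps stand among other computed reactions of their kinds? For the ring opening, -4.8 kcal/mol is the first reaction's zero-point step; the 5,363 computed reactions in which one molecule stays one have a median of -2.2 kcal/mol, with the first tenth at -3.9 kcal/mol and the last at -0.9 kcal/mol: it lies below the first. For the loss of dihydrogen, among the 1,588 computed reactions in which one molecule ends as more the zero-point step has a median of -4.2 kcal/mol and its first and last tenth at -6.1 kcal/mol and -2.3 kcal/mol: the second reaction's, -6.6 kcal/mol, lies below the first. The fifth kind of energy also changes the standard state. From 1 atm to 1 M neither free-energy barrier moves: in each reaction one species becomes one saddle point. Where do the two barriers stand relative to each other at the two ends of the series? By the computed values, the second reaction's barrier is the higher by 1.1 kcal/mol in electronic energy and the lower by 0.7 kcal/mol in free energy (low modes after Grimme, 1 M): the two have changed places. As in 73 of 100 pairs of this kind, the reaction whose molecule ends as more has the lower zero-point step.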